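In the reaction `C/[N+:5]([CH2-:9])=[CH:3]/C#N.C[CH:4]=[CH2:1]>>C[N:5]1[CH2:9][CH2:1][C@H:4](C)[C@@H:3]1C#N`, a cyano group sits on the reacting carbon C3, a methyl group on the nitrogen N5 beside it, and a second methyl group on the reacting carbon C4. The step drawn here, read from left to right, is a 1,3-dipolar cycloaddition of an azomethine ylide to an alkene. The ylide `[CH2-:9]/[N+:5](C)=[CH:3]\C#N` reacts through the chain of three atoms C9, N5 and C3. As drawn, N5 carries the positive formal charge and has three neighbours: its methyl group, C9 through a single bond, and C3 through a double bond. C9 is a methylene end with two hydrogens and the negative formal charge. C3 bears one hydrogen along with the cyano group. The alkene `[CH2:1]=[CH:4]C` is propene, and its two reacting atoms are the ends of the double bond: C1 is a methylene end with two hydrogens, and C4 bears one hydrogen and the methyl group. Two bonds form in this step. C3-C4 forms between the cyano-bearing carbon and the methyl-bearing carbon of the alkene, and C9-C1 forms between the two methylene ends. C4-C1 and C3-N5 each drop to a single bond. The product `C[C@H:4]1[CH2:1][CH2:9][N:5](C)[C@H:3]1C#N` is a saturated five-membered ring of one nitrogen and four carbons, a pyrrolidine, with both formal charges gone. Its two stereocentres are neighbouring ring atoms: C3, bearing the cyano group, and C4, bearing the methyl group, while N5 keeps its own methyl group. Barriers from the complex of the two partners, in electronic energy, in the gas phase, on geometries optimised at B3LYP-D3(BJ)/def2-SVP. At B3LYP-D3(BJ)/def2-SVP the saddle point lies 0.1 kcal/mol below the separated molecules and above the complex to which they first bind, 6.3 kcal/mol below them: the barriers here count from that complex. Keep basis-set superposition in mind: with a double-zeta basis, partners that sit close use each other's basis functions, so the complex and the saddle point both come out a few kcal/mol too low relative to the separated molecules. This step's barrier is 6.2 kcal/mol at B3LYP-D3(BJ)/def2-SVP and 7.7 kcal/mol at B3LYP-D3(BJ)/def2-TZVP: it moves by +1.5 kcal/mol. Among the 308 steps of its class computed alike the median move is +1.4 kcal/mol; between +0.8 kcal/mol and +1.9 kcal/mol lie eight of ten: this step lies inside that span. A next step of this class computed alike: its barrier at B3LYP-D3(BJ)/def2-SVP plus the class's median, give or take 0.6 kcal/mol, is what to expect at B3LYP-D3(BJ)/def2-TZVP: it held in eight of ten or more of these steps. This step's own sum, 7.6 kcal/mol, misses its barrier at B3LYP-D3(BJ)/def2-TZVP by 0.1 kcal/mol: within the allowance; without the median added the miss is 1.5 kcal/mol; this step is itself among the 308 steps counted.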